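Let us put the step on the board and read the groups straight off the drawing: `C=CC[N:6]=[N+:3]=[N-:5].c1cc(C[C:4]#[CH:2])co1>>C=CC[n:6]1[n:3][n:5][c:4](Cc2ccoc2)[cH:2]1`. On the left, N6 carries the allyl chain, N3 is the central nitrogen with the formal positive charge, and N5 is the terminal nitrogen with the formal negative charge. In the alkyne, C2 carries a hydrogen, and C4 carries a methylene group that leads to the furan ring. On the right, N6 is bonded to C2 and N5 is bonded to C4. Two bonds form, N6-C2 and N5-C4. The product holds a five-membered ring of three nitrogens and two carbons, with the allyl chain on one nitrogen and the methylene group on one carbon. The step drawn here, read from left to right, is a 1,3-dipolar cycloaddition of an azide to an alkyne.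

We have one set of geometries for this: the saddle point and the minima on both sides were optimised at B3LYP-D3(BJ)/def2-SVP, and each further level is a single point on them. How high is the barrier at that level? What does the reaction energy come to? And how far does each number differ at the other levels? Barriers are counted from the separated molecules; unless something else is named they are given in electronic energy, in the gas phase, at B3LYP-D3(BJ)/def2-SVP. The climb to the saddle point comes out as a 13.3 kcal/mol barrier at B3LYP-D3(BJ)/def2-SVP in the gas phase, in electronic energy, above the separated molecules. For the step as a whole we have a reaction energy of -76.7 kcal/mol at B3LYP-D3(BJ)/def2-SVP in the gas phase, in electronic energy, between the separate, relaxed molecules of the two sides.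

Now we take the other levels one by one, beginning with B3LYP/6-31G(d). Here the calculation has an 18.8 kcal/mol barrier at B3LYP/6-31G(d)//B3LYP-D3(BJ)/def2-SVP in the gas phase, in electronic energy, above the separated molecules. Across the whole step, on those same geometries, we write down a reaction energy of -71.0 kcal/mol at B3LYP/6-31G(d)//B3LYP-D3(BJ)/def2-SVP in the gas phase, in electronic energy, between the separate, relaxed molecules of the two sides. How does that barrier stand against our reference? With B3LYP-D3(BJ)/def2-SVP as the reference, B3LYP/6-31G(d)//B3LYP-D3(BJ)/def2-SVP gives a barrier, counted from the separated molecules, that is 5.5 kcal/mol higher, in electronic energy in the gas phase.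

Our next level is M06-2X/6-311+G(d,p). For the saddle point we now write down a 19.3 kcal/mol barrier at M06-2X/6-311+G(d,p)//B3LYP-D3(BJ)/def2-SVP in the gas phase, in electronic energy, above the separated molecules. Beside it on the board goes a reaction energy of -75.9 kcal/mol at M06-2X/6-311+G(d,p)//B3LYP-D3(BJ)/def2-SVP in the gas phase, in electronic energy, between the separate, relaxed molecules of the two sides. And the shift? With B3LYP-D3(BJ)/def2-SVP as the reference, M06-2X/6-311+G(d,p)//B3LYP-D3(BJ)/def2-SVP gives a barrier, counted from the separated molecules, that is 6.0 kcal/mol higher, in electronic energy in the gas phase.

That leaves ωB97X-D/def2-TZVP. The computed climb here is a 21.5 kcal/mol barrier at ωB97X-D/def2-TZVP//B3LYP-D3(BJ)/def2-SVP in the gas phase, in electronic energy, above the separated molecules. The step as a whole comes to a reaction energy of -75.6 kcal/mol at ωB97X-D/def2-TZVP//B3LYP-D3(BJ)/def2-SVP in the gas phase, in electronic energy, between the separate, relaxed molecules of the two sides. One shift remains for the board: with B3LYP-D3(BJ)/def2-SVP as the reference, ωB97X-D/def2-TZVP//B3LYP-D3(BJ)/def2-SVP gives a barrier, counted from the separated molecules, that is 8.2 kcal/mol higher, in electronic energy in the gas phase.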